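How much does the barrier of this step depend on the level of theory I pick?

Let's start with the bonds that have to be made and broken, which you can read off the drawn reaction, `CC[S@@:7](=O)c1ccoc1.C[C:4](=[O:1])[O:9][OH:6]>>CC[S@@:7](=O)(c1ccoc1)=[O:6].C[C:4]([OH:1])=[O:9]`: S7-O6 and H6-O1 form, while O6-H6 and O6-O9 break. Take the two molecules in turn. S7 starts with an ethyl group, one oxygen and a five-membered ring that holds one ring oxygen, and in the product it carries O6 as a second oxygen. In the peracid, O6 stands between O9 and H6, O9 is bonded to C4, and C4 also carries a methyl group and a double bond to O1. H6 passes from O6 to O1, and O6 passes from O9 to S7. On the drawn acid side, C4-O1 drops to a single bond and O9-C4 rises to a double bond.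

As drawn, from left to right, this step is an oxidation of a sulfoxide to a sulfone by a peracid.

The saddle point and the minima on both sides were optimised at B3LYP-D3(BJ)/def2-SVP, and every other level is a single point on those geometries. That leaves three plain questions. What does each other level do to the barrier? How high is the barrier at each level? How large is the reaction energy at each?

One convention comes before any energy: the level is B3LYP-D3(BJ)/def2-SVP in the gas phase and the energies are given in electronic energy, unless something else is named; a barrier is counted from the separated molecules.

Take the single points one at a time, beginning with the shifts. In electronic energy in the gas phase, the change from B3LYP-D3(BJ)/def2-SVP to B3LYP/6-31G(d)//B3LYP-D3(BJ)/def2-SVP raises the barrier, counted from the separated molecules, by 3.4 kcal/mol. Now let's separate out the dispersion term, which has a shift of its own: at B3LYP-D3(BJ)/def2-SVP, in electronic energy, the D3(BJ) dispersion term lowers the barrier, counted from the separated molecules, by 4.4 kcal/mol. The next single point brings a different functional: in electronic energy in the gas phase, the change from B3LYP-D3(BJ)/def2-SVP to M06-2X/6-31G(d)//B3LYP-D3(BJ)/def2-SVP raises the barrier, counted from the separated molecules, by 13.9 kcal/mol. Another functional and another basis set come with the final one: in electronic energy in the gas phase, the change from B3LYP-D3(BJ)/def2-SVP to ωB97M-V/def2-TZVP//B3LYP-D3(BJ)/def2-SVP raises the barrier, counted from the separated molecules, by 12.1 kcal/mol.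

With the shifts in hand, we can turn to the barriers themselves. Keeping the structures of the saddle point and of the minima on both sides as B3LYP-D3(BJ)/def2-SVP gave them, the barrier in electronic energy above the separated molecules in the gas phase is 5.7 kcal/mol at B3LYP-D3(BJ)/def2-SVP, 9.1 kcal/mol at B3LYP/6-31G(d), 10.1 kcal/mol at B3LYP/def2-SVP, 19.6 kcal/mol at M06-2X/6-31G(d) and 17.8 kcal/mol at ωB97M-V/def2-TZVP.

Now the reaction energies, from the sulfoxide and the peracid to the sulfone and the carboxylic acid. The optimised geometries themselves give a reaction energy of -53.2 kcal/mol in electronic energy between the separate, relaxed molecules of the two sides at B3LYP-D3(BJ)/def2-SVP in the gas phase. The next two single points give a reaction energy of -54.9 kcal/mol in electronic energy between the separate, relaxed molecules of the two sides at B3LYP/6-31G(d)//B3LYP-D3(BJ)/def2-SVP in the gas phase and a reaction energy of -52.3 kcal/mol in electronic energy between the separate, relaxed molecules of the two sides at B3LYP/def2-SVP//B3LYP-D3(BJ)/def2-SVP in the gas phase. The remaining two give a reaction energy of -57.5 kcal/mol in electronic energy between the separate, relaxed molecules of the two sides at M06-2X/6-31G(d)//B3LYP-D3(BJ)/def2-SVP in the gas phase and a reaction energy of -71.1 kcal/mol in electronic energy between the separate, relaxed molecules of the two sides at ωB97M-V/def2-TZVP//B3LYP-D3(BJ)/def2-SVP in the gas phase.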